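Reading the drawing for what sits on or next to the reacting atoms, start here: `[H]/N=[CH:6]\[NH:9]NC.C=[CH2:1]>>[H]/N=[CH:6]\[CH:1]=C.CN[NH2:9]`. Sorted by what happens to the bonds, this step stands with steps that start from two molecules, from a public data set, recomputed alike, in which likewise a carbon-carbon bond forms, a hydrogen-nitrogen bond forms, a carbon-hydrogen bond breaks and a carbon-nitrogen bond breaks. Of a structure only the changing bonds, and which of them have an atom in common, decide on membership; 10 non-hydrogen atoms is the largest member's size. One molecule, `[H]/N=[CH:6]\[NH:9]NC`, is a methylhydrazine with an imine carbon on one nitrogen. That carbon is C6: it bears one hydrogen and a double bond to an imine nitrogen with its own hydrogen, and its single bond runs to N9. N9 bears one hydrogen and is joined to the neighbouring hydrazine nitrogen, which holds a hydrogen and the methyl group. The partner, `C=[CH2:1]`, is ethene, with nothing on it but hydrogens. Its C1 bears H1 and one further hydrogen and is double-bonded to a methylene end. No atom in either molecule carries a formal charge. Four bonds change in the same step: N9-C6 and H1-C1 break, while C6-C1 and N9-H1 form. At the saddle point C6, C1, H1 and N9 form a ring of four atoms. The products are new in two places: in `[H]/N=[CH:6]\[CH:1]=C` the imine carbon C6 now bears a vinyl group through C1, and in `CN[NH2:9]` N9 is an amino end with two hydrogens, the former H1 among them. Counted from the separated molecules: electronic energies, gas phase, geometries from B3LYP-D3(BJ)/def2-SVP throughout. +4.3 kcal/mol: by so much this step's barrier moves from B3LYP-D3(BJ)/def2-SVP, 79.3 kcal/mol, to ωB97M-V/def2-TZVP, 83.6 kcal/mol. Over 130 steps of the class, computed alike, that change has a median of +4.6 kcal/mol; its middle eight tenths run from +3.1 kcal/mol to +6.4 kcal/mol: this step lies inside that span. For a next step of this class computed alike, add the class's median to its barrier at B3LYP-D3(BJ)/def2-SVP and allow 1.8 kcal/mol either way for the barrier at ωB97M-V/def2-TZVP: of the steps counted, eight of ten or more bear that out. With nothing added this step's barriers at B3LYP-D3(BJ)/def2-SVP and at ωB97M-V/def2-TZVP lie 4.3 kcal/mol apart; the class's median added gives a sum of 83.9 kcal/mol, 0.3 kcal/mol away: within the allowance. This step belongs to the 130 steps counted.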